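Seeing only the structures, the forecaster thought that the chain of three nitrogens and its two unlike ends would set the course of the step. The reaction as drawn is `C/[N:7]=[N+:2](\C)[N-:4]C(=O)C(F)(F)F.C=CC[CH:5]=[CH2:9]>>C=CC[C@@H:5]1[N:7](C)[N:2](C)[N:4](C(=O)C(F)(F)F)[CH2:9]1`. The step drawn here, read from left to right, is a 1,3-dipolar cycloaddition of an azimine to an alkene. Partner A is `C/[N:7]=[N+:2](\C)[N-:4]C(=O)C(F)(F)F`, which bears N2, N4 and N7, and partner B is `C=CC[CH:5]=[CH2:9]`, which bears C5 and C9.

What can be read off the drawing? In partner A, N2 is the middle atom and carries a methyl group and the positive formal charge. N7 carries a methyl group. N4 carries the negative formal charge and the trifluoroacetyl group. In partner B, C5 carries the allyl group and C9 is the terminal methylene. Two bonds form in the same step, N7-C5 and N4-C9. N7-N2 drops to a single bond, and C5-C9 drops to a single bond. The product holds a ring of five atoms, three nitrogens and two carbons.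

The forecaster reasoned that the trifluoroacetyl group would pull charge away from N4 and leave that end stabilised. The open terminal carbon C9 should be easy for N4 to reach. The forecaster judged that N4-C9 would be the tighter contact at the saddle point, and that N7-C5 would stay looser because of the allyl group on C5. The forecaster argued that the acyl group would make this a moderately stabilised dipole, and that the unactivated alkene would offer no strong electronic complement. The height of the barrier should follow from those two points. The transition state should lie near the centre of the path.

Is there one saddle point on the way, or several? The path has a single stage, and the saddle point carries a single imaginary frequency of 358i cm-1.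

The next thing to know is how close the two ends stand. Take the contact at C5 first. The optimised structure has an N7-C5 distance of 2.13 Å at the transition state. The forecast of 2.32 Å for N7-C5 came out 0.19 Å too long.

And the contact at the terminal carbon? The same structure has an N4-C9 distance of 2.05 Å. The forecast of 2.12 Å for N4-C9 came out 0.07 Å too long, which counts as a hit.

N7-C5 at the transition state, 2.13 Å, is longer than N4-C9, 2.05 Å. For scale, the calculation has an N7-C5 distance of 1.46 Å at the product end of the path and an N4-C9 distance of 1.47 Å.

A distance leaves open how much bond is present. By bond order is meant the Wiberg bond order in the IAO basis, by charge the IAO charge, at B3LYP-D3(BJ)/def2-SVP. The saddle point has an N7-C5 bond order of 0.41 at the transition state and an N4-C9 bond order of 0.40. Inside the partners themselves it has an N7-N2 bond order of 1.32 and a C5-C9 bond order of 1.43.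

And in the motion across the saddle point? Of the stretching of the two forming bonds in the imaginary mode, N7-C5 makes up 56%.

How far along does all this put the step? The two forming bonds have made 42% of their change in bond order on average at the transition state. N7-C5 and N4-C9 are about equally far along at the transition state. The blind forecast that the transition state would be central holds: the saddle point is central.

Which way does charge travel? The frontier orbitals come first. The gap from the HOMO of partner B to the LUMO of partner A at B3LYP-D3(BJ)/def2-SVP, 4.2 eV, is smaller than the gap from the HOMO of partner A to the LUMO of partner B at B3LYP-D3(BJ)/def2-SVP, 7.4 eV. Partner A has taken up 0.11 e of charge at the transition state.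

What does it cost to reach this structure? What follows is electronic energy at PBE0-D3(BJ)/def2-TZVP on geometries from B3LYP-D3(BJ)/def2-SVP in the gas phase wherever nothing else is named, with each barrier counted from the complex of the two partners. This step's numbers are for its endo transition state.

Two partners have to be deformed, and that has a price. The electronic distortion energy of partner A at B3LYP-D3(BJ)/def2-SVP in the gas phase, 10.6 kcal/mol, and that of partner B, 11.5 kcal/mol, are about the same. Against that stands an electronic interaction energy of -16.8 kcal/mol between the two distorted partners at the transition state at B3LYP-D3(BJ)/def2-SVP in the gas phase. The separated molecules then face a 5.3 kcal/mol barrier in electronic energy above the separated molecules at B3LYP-D3(BJ)/def2-SVP in the gas phase. The complex faces a 16.4 kcal/mol barrier in electronic energy above the complex of the two partners at B3LYP-D3(BJ)/def2-SVP in the gas phase. One caution: in a basis of this size each partner borrows the other's basis functions once the two are close, which lowers the complex and the transition state by a few kcal/mol against the separated molecules (basis-set superposition).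

What does a surrounding medium do to the climb? Going from the gas phase to the SMD (solvation model based on density) continuum model of toluene at B3LYP-D3(BJ)/def2-SVP, in electronic energy, raises the barrier, counted from the separated molecules, by 2.2 kcal/mol. Going from the gas phase to the SMD (solvation model based on density) continuum model of acetonitrile at B3LYP-D3(BJ)/def2-SVP, in electronic energy, raises the barrier, counted from the separated molecules, by 5.2 kcal/mol.

Where does the path end? The step closes with a reaction energy in electronic energy between the minima at the two ends of the path at PBE0-D3(BJ)/def2-TZVP//B3LYP-D3(BJ)/def2-SVP in the gas phase that comes to -26.6 kcal/mol.

How much of the height depends on the method chosen? One alternative gives an 18.9 kcal/mol barrier in electronic energy above the complex of the two partners at B3LYP/6-31G(d)//B3LYP-D3(BJ)/def2-SVP in the gas phase. Another gives a 19.3 kcal/mol barrier in electronic energy above the complex of the two partners at M06-2X/6-31G(d)//B3LYP-D3(BJ)/def2-SVP in the gas phase. A third gives a 21.7 kcal/mol barrier in electronic energy above the complex of the two partners at M06-2X/6-311+G(d,p)//B3LYP-D3(BJ)/def2-SVP in the gas phase. Finally the calculation has an 18.4 kcal/mol barrier in electronic energy above the complex of the two partners at PBE0-D3(BJ)/def2-TZVP//B3LYP-D3(BJ)/def2-SVP in the gas phase. The blind forecast of 18.5 kcal/mol for the barrier in electronic energy above the complex of the two partners at PBE0-D3(BJ)/def2-TZVP//B3LYP-D3(BJ)/def2-SVP in the gas phase came out 0.1 kcal/mol too high, which counts as a hit.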